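The question is how high the barrier of the step `C1CC1[N+:2](=[CH2:4])[O-:3].COB(OC)[C:7]#[CH:8]>>COB(OC)[C:7]1=[CH:8][O:3][N:2](C2CC2)[CH2:4]1` lies and what its transition state looks like.

The forecaster could see the structures, the bonds that change, the level and the medium, but it could see no number of the calculation. As drawn, from left to right, this step is a 1,3-dipolar cycloaddition of a nitrone to an alkyne. In the drawing, partner A is `[CH2:4]=[N+:2]([O-:3])C1CC1`, which bears N2, O3 and C4, and partner B is `[CH:8]#[C:7]B(OC)OC`, which bears C7 and C8. Partner A carries a cyclopropyl group on N2 and a bare methylene end at C4. Partner B carries its boron group on C7, and C8 is the terminal carbon. Two bonds form, C4-C7 and O3-C8, so a five-membered ring closes in the product.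

The forecaster reasoned that the boron group on C7 should lower the acceptor orbital of the triple bond and concentrate it on C8. It argued that charge building on C7 could spread into boron. It expected the donor orbital of partner A to be largest on O3. The forecaster concluded that the strongest interaction should therefore join O3 and C8. It expected O3-C8 to be the shorter of the two forming bonds at the transition state and C4-C7 the longer. The forecaster judged that so good an orbital match should put the saddle point before the midpoint of bond formation. The transition state should thus be early, with both forming bonds still long beside their final lengths. The forecaster reasoned that the boron-bearing alkyne and the unsubstituted carbon C4 should ease the climb from the complex.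

Now to the calculation. The saddle point has a single imaginary frequency of 413i cm-1, and the path runs in one stage. For the new carbon-carbon bond, the optimised structure has C4-C7 at 2.23 Å at the transition state, against C4-C7 at 1.52 Å at the product end of the path. The blind forecast of 2.32 Å for C4-C7 at the transition state turned out 0.09 Å too long, which counts as a hit. The new carbon-oxygen bond shows O3-C8 at 1.94 Å, against O3-C8 at 1.35 Å at the product end of the path. The blind forecast of 2.08 Å for O3-C8 at the transition state turned out 0.14 Å too long, which counts as a hit.

The look of the transition state is the next question. By bond order is meant the Wiberg bond order in the IAO basis, by charge the IAO charge, at B3LYP-D3(BJ)/def2-SVP. The two new bonds appear as C4-C7 with a bond order of 0.33 at the transition state and O3-C8 with a bond order of 0.42. Beside them stand C4-N2 with a bond order of 1.40, C7-C8 with a bond order of 2.40 and N2-O3 with a bond order of 1.18. Measured along the way to the product, C4-C7 has covered 32% of the way to its product bond order, and O3-C8 has covered 37% of the way to its product bond order. On average the two forming bonds stand at 35% of their change in bond order. The blind forecast that the transition state would be early holds: the saddle point is early.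

Between the two partners, the gap from the HOMO of partner B to the LUMO of partner A at B3LYP-D3(BJ)/def2-SVP, 7.0 eV, is larger than the gap from the HOMO of partner A to the LUMO of partner B at B3LYP-D3(BJ)/def2-SVP, 5.7 eV. As for the flow of charge, partner A has given up 0.07 e of charge at the transition state, and partner B has taken up 0.07 e of charge at the transition state.

That leaves the energies. What follows is electronic energy at ωB97M-V/def2-TZVP on geometries from B3LYP-D3(BJ)/def2-SVP in the gas phase, with each barrier counted from the complex of the two partners, wherever nothing else is named. Reshaping the partners has its price: the electronic distortion energy of partner B at B3LYP-D3(BJ)/def2-SVP in the gas phase, 8.5 kcal/mol, is smaller than that of partner A, 13.6 kcal/mol. Opposite this cost stands an electronic interaction energy of -15.6 kcal/mol between the two distorted partners at the transition state at B3LYP-D3(BJ)/def2-SVP in the gas phase. The whole step has a reaction energy of -40.4 kcal/mol in electronic energy between the minima at the two ends of the path at ωB97M-V/def2-TZVP//B3LYP-D3(BJ)/def2-SVP in the gas phase. Starting from the two partners apart, the calculation has a barrier that comes to 6.6 kcal/mol in electronic energy above the separated molecules at B3LYP-D3(BJ)/def2-SVP in the gas phase. The height asked for in the question is a barrier that comes to 15.7 kcal/mol in electronic energy above the complex of the two partners at ωB97M-V/def2-TZVP//B3LYP-D3(BJ)/def2-SVP in the gas phase. The blind forecast of 11.0 kcal/mol for the barrier in electronic energy above the complex of the two partners at ωB97M-V/def2-TZVP//B3LYP-D3(BJ)/def2-SVP in the gas phase turned out 4.7 kcal/mol too low.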